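`CO[C:3]1=[N:8][C:5](=O)[O:1]C1`

Start with what hangs on the reacting atoms. C3 bears a methoxy group and a methylene carbon, and a double bond joins it to N8. C5 bears a carbonyl oxygen and stands between N8 and O1. O1 is a ring oxygen, with C5 on one side and that same methylene carbon on the other. N8 bears nothing beyond its two ring neighbours, C3 and C5. The step as drawn: `CO[C:3]1=[N:8][C:5](=O)[O:1]C1>>CO[C:3]1([N:8]=[C:5]=O)C[O:1]1`. Its class: steps of two public data sets, computed anew, in which bonds between the same elements form, break and change their order in the same pattern.

So the reactant is a neutral five-membered ring made of O1, C5, N8, C3 and the methylene carbon. The ring contains one double bond, the one between C3 and N8, and the carbonyl oxygen on C5 lies outside it. No formal charge is drawn on either side of the arrow. The methoxy group stays on C3 throughout, and the methylene carbon stays bonded to both C3 and O1.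

Now the changes, which all centre on O1 and the two carbons flanking N8. C5-O1 breaks and C3-O1 forms, so O1 swaps one carbon partner for the other. C3-N8 drops to a single bond, and C5-N8 rises to a double bond. At the saddle point, C3, N8, C5 and O1 form a ring of four atoms. The carbonyl oxygen on C5 is absent from the list of changing bonds.

The product has two new features: a three-membered ring of C3, O1 and the methylene carbon, which is an epoxide, and an open-chain isocyanate group, in which C5 bears double bonds to N8 and to its oxygen. C3 now bears four single bonds: to the methoxy oxygen, O1, the methylene carbon and N8.

Gas phase, electronic energies, barriers from the minimum at the reactant end of the path; the geometries come from B3LYP-D3(BJ)/def2-SVP. -2.8 kcal/mol: by so much this step's barrier moves from M06-2X/def2-TZVP, 62.1 kcal/mol, to ωB97M-V/def2-TZVP, 59.3 kcal/mol. Eight of ten of the 72 steps of its class computed alike show a move between -4.5 kcal/mol and -2.5 kcal/mol, with a median of -3.7 kcal/mol: this step lies inside that span. The barrier at M06-2X/def2-TZVP with the class's median added came within 1.2 kcal/mol of the barrier at ωB97M-V/def2-TZVP in eight of ten or more of these steps: allow for as much on a next step of the class. This step's own sum, 58.4 kcal/mol, misses its barrier at ωB97M-V/def2-TZVP by 0.9 kcal/mol: within the allowance; taken as it is, the barrier at M06-2X/def2-TZVP misses that at ωB97M-V/def2-TZVP by 2.8 kcal/mol; this step is one of the 72 steps counted.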